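The reaction `COc1ccc([N:1]2[CH2:6][C:5](C)(C)[C:2]2=O)cc1>>COc1ccc([N:1]=[C:2]=O)cc1.C[C:5](C)=[CH2:6]` asks for two bonds to break, C5-C2 and C6-N1, while N1-C2 rises to a double bond and C5-C6 rises to a double bond.

As drawn, from left to right, this step is a [2+2] cycloreversion of a beta-lactam to an alkene and an isocyanate.

What stands on the left? One molecule, built around a four-membered ring of one nitrogen and three carbons, with a benzene ring attached to the nitrogen and a methoxy group para to that attachment.

What sits at each atom of that ring? N1 bears the aryl group and is bonded to C2 and C6. C2 is a carbonyl carbon, double-bonded to its oxygen and bonded to N1 and C5. C5 carries two methyl groups and is bonded to C2 and C6. C6 is a methylene carbon that links C5 to N1.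

How do the broken bonds lie in the ring? C5-C2 and C6-N1 are opposite edges, with no atom in common, and cutting both divides the ring into the pair N1 and C2 and the pair C5 and C6.

What stands on the right? Two separate molecules. One is the aryl isocyanate, a chain of N1, C2 and the oxygen, with C2 double-bonded to both neighbours. The other is the alkene, with C5 as its dimethyl-substituted end and C6 as its methylene end.

Is either double bond drawn between atoms that were apart on the left? Each joins a pair that was already bonded in the ring.

A reaction energy is the difference between the separate, relaxed molecules of the two sides; the geometries come from B3LYP-D3(BJ)/def2-SVP and stay the same at both levels; electronic energies in the gas phase are used throughout. From M06-2X/def2-TZVP to ωB97M-V/def2-TZVP this step's reaction energy goes from 16.0 kcal/mol to 18.5 kcal/mol: a shift of +2.5 kcal/mol. For this class (46 counted steps), the median shift is +2.5 kcal/mol and eight of ten fall between +1.6 kcal/mol and +3.2 kcal/mol; this step, not one of those counted, lies inside that span. As to a further step of the class, add 2.5 kcal/mol to the value at M06-2X/def2-TZVP, and the result estimates that step's reaction energy at ωB97M-V/def2-TZVP, give or take 0.9 kcal/mol, as far as that span reaches from the median; the margin is on the shift between the two levels alone, not on how accurate either level is. Worked on this step, 16.0 kcal/mol plus 2.5 kcal/mol makes 18.5 kcal/mol: the value at ωB97M-V/def2-TZVP, to the tenth; without the median shift the two values lie 2.5 kcal/mol apart.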